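Student: In this step a vinyl group moves from one nitrogen to another; how does the path run, and how high is the climb?

Start with what the drawing shows. The reactant is `C=[CH:4][N:7](N)C(=O)[N:3]=[CH2:2]`. The vinyl carbon C4 hangs on the nitrogen N7, which also carries an amino group and the carbonyl carbon. On the other side of that carbonyl carbon sits the imine nitrogen N3, doubly bonded to the terminal methylene carbon C2. The product is `C=[CH:4][N+:3](/C([O-])=[N:7]/N)=[CH2:2]`. There C4 is attached to N3, which now bears a formal positive charge and keeps its double bond to C2 as drawn. The oxygen bears a formal negative charge, and N7 is doubly bonded to the former carbonyl carbon. In bond terms, C4-N3 forms and N7-C4 breaks.

What would one say from the structures alone? A forecaster who saw no numbers expected both bond changes to fall into one elementary event, so that the path would run in one stage. The forecaster pictured C4 bridging the two nitrogens while the carbonyl carbon ties them to each other, and it reasoned that such a shift should be costly. The forecaster reasoned that the vinyl group could give little help through its pi system. The forecaster argued that a charge-separated product should make the step uphill, so that the transition state should be late. The forecaster thought that the lone pair on N3 would begin to bind C4 before the old bond stretched, so that C4-N3 would change before N7-C4. From these points it expected a high barrier.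

Now walk along the path. Two conventions are needed before any number: the level is B3LYP-D3(BJ)/def2-SVP in the gas phase and the energies are given in electronic energy, unless something else is named; a barrier is counted from the minimum at the reactant end of the path. Also, by bond order is meant the Wiberg bond order in the IAO basis, by charge the IAO charge.

Look at where C4 stands between its two nitrogens at the start of the stretch: at 1% of the stretch of the path in which the bonds change the electronic energy at B3LYP-D3(BJ)/def2-SVP in the gas phase is 5.8 kcal/mol above the minimum at the reactant end of the path, with C4-N3 at 2.48 Å (bond order 0.03), N7-C4 at 1.43 Å (0.99).

The next thing to ask is where the top of the path lies. In the calculation, the transition state lies at 57% of the stretch of the path in which the bonds change. The height of that top comes out as a barrier of 52.0 kcal/mol in electronic energy above the minimum at the reactant end of the path at B3LYP-D3(BJ)/def2-SVP in the gas phase. A single-point energy on the same geometries gives a barrier of 55.8 kcal/mol in electronic energy above the minimum at the reactant end of the path at ωB97M-V/def2-TZVP//B3LYP-D3(BJ)/def2-SVP in the gas phase. On the height, the blind forecast of 48.0 kcal/mol for the barrier in electronic energy above the minimum at the reactant end of the path at B3LYP-D3(BJ)/def2-SVP in the gas phase came out 4.0 kcal/mol too low. As for the place of the top, the blind forecast that the transition state would be late does not hold: judged by how far the bond changes have come, the transition state is central.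

How do the two bonds stand relative to each other? Each has a midpoint of its own: C4-N3 reaches half of its change at 49% of the stretch of the path in which the bonds change, and N7-C4 reaches half of its change at 57% of that stretch. The sequence: the blind forecast that C4-N3 would change before N7-C4 along the path has the numbers leaning for it: they put C4-N3 ahead, though not by enough on every measure for a firm call.

Past the top, look again at the same two distances from C4: at 74% of the stretch of the path in which the bonds change the electronic energy at B3LYP-D3(BJ)/def2-SVP in the gas phase is 43.8 kcal/mol above the minimum at the reactant end of the path, with C4-N3 at 1.48 Å (bond order 0.92), N7-C4 at 2.05 Å (0.20).

That leaves the shape of the whole path. The blind forecast that the path would run in one stage holds: along the path the bonds change in one stage.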